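In the reactant `CC[C@H:8]([C:5](=O)[CH:1]=[N+:2]=[N-:6])c1ccncc1`, C1 bears the diazo group, in which the inner nitrogen N2 carries a formal positive charge and the terminal nitrogen N6 a formal negative charge. Next to C1 stands the carbonyl carbon C5, which makes the compound a diazo ketone. C5 is bonded to C8, a stereocentre bearing one hydrogen, an ethyl group and a pyridine ring joined through the ring carbon opposite the ring nitrogen. The step as drawn is `CC[C@@H:8](c1ccncc1)[C:5](=O)[CH:1]=[N+:2]=[N-:6]>>CC[C@@H:8](c1ccncc1)[CH:1]=[C:5]=O.[N:2]#[N:6]`. As drawn, from left to right, this step is a Wolff rearrangement. The product side holds two molecules: the ketene `CC[C@H:8]([CH:1]=[C:5]=O)c1ccncc1` and dinitrogen `[N:2]#[N:6]`. The new bond on the product side is C8-C1, which links the stereocentre directly to the former diazo carbon. C8-C5 breaks, and C5 is the central carbon of the ketene, lying between C1 and the oxygen. C1-N2 breaks as well, and N2 and N6 leave as a separate molecule. C5-C1, drawn as a single bond in the reactant, rises to a double bond in the ketene. N2-N6, drawn as a double bond in the diazo group, is a triple bond in dinitrogen. The formal charges on N2 and N6 are gone from the product side, and each side is neutral overall.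
In this class one molecule becomes two; the two reaction energies told here are taken between the separate, relaxed molecules of the two sides, as the product side's energy less the reactant side's; everything here is at B3LYP-D3(BJ)/def2-SVP in the gas phase, the geometries and harmonic frequencies too. The correction of this step is -2.9 kcal/mol: its reaction energy is -20.9 kcal/mol in electronic energy and -23.8 kcal/mol with zero-point energy. Zero-point energy is what vibrations hold even at absolute zero; where one molecule splits, some of its vibrations turn into translation and rotation of the two parts, which takes from the product side's zero-point energy. Leaving the class aside and counting all 8,144 computed steps in which one molecule becomes two, none larger than 24 non-hydrogen atoms, around a median of -3.8 kcal/mol, four in five of the corrections lie from -5.0 kcal/mol to -2.4 kcal/mol; where no class is known, take 3.8 kcal/mol off the electronic reaction energy and keep a margin of 1.4 kcal/mol. Within the class, over 110 counted steps, the correction has its median at -2.9 kcal/mol; -3.0 kcal/mol to -2.7 kcal/mol holds four of five; the step told here stands inside that range. The class's rule gives a further step's reaction energy with zero-point energy as its electronic reaction energy less 2.9 kcal/mol, give or take 0.2 kcal/mol (how far that range reaches from its median); neither margin says how accurate a reaction energy is at this level: each measures the spread of the correction. Worked on this step, the rule by the count of molecules gives -24.7 kcal/mol; computed: -23.8 kcal/mol; 0.9 kcal/mol apart, inside the count's margin of 1.4 kcal/mol. The class's rule on this step: -20.9 kcal/mol less 2.9 kcal/mol gives -23.8 kcal/mol, which is the computed value to the tenth; of the two the class's rule lands nearer. With the geometries unchanged, a better level, ωB97M-V/def2-TZVP, gives this step an electronic reaction energy of -33.7 kcal/mol.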